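The bonds that have to be made and broken are named by the atom labels in `C[C:2](O)=[O:6].C[CH2:1][C:5](C)(N)[OH:4]>>C[C:5](N)=[O:4].C[C:2](O)([OH:6])[CH2:1]C`. The steps of one class all share one pattern of changing bonds between the same elements; in this step a carbon-carbon bond forms, a hydrogen-oxygen bond forms, a carbon-carbon bond breaks, a hydrogen-oxygen bond breaks, a carbon-oxygen single bond becomes a double bond and a carbon-oxygen double bond becomes a single bond; the members are steps that start from two molecules, taken from a public data set and computed anew. Of a structure only the changing bonds, and which of them have an atom in common, decide on membership; 10 non-hydrogen atoms is the largest member's size.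

One reactant is acetic acid. Its carboxyl carbon, C2, carries a methyl group and a hydroxyl group and is double-bonded to the carbonyl oxygen O6. The other reactant is an amino alcohol. Its saturated carbon C5 carries a methyl group, an amino group, the hydroxyl oxygen O4 and an ethyl group, which is attached through its methylene carbon C1. O4 bears H4, the one hydrogen among the named atoms. Neither reactant carries a formal charge.

Two bonds form and two break. C5-C1 breaks and C1-C2 forms, so the ethyl group is the carbon fragment that changes partners. O4-H4 breaks and H4-O6 forms. In the same step C5-O4 rises to a double bond and C2-O6 drops to a single bond. At the saddle point the reacting atoms form a ring of six atoms, in which C1, C2, O6, H4, O4 and C5 stand in that sequence.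

Of the two products, acetamide has C5 as its carbonyl carbon and O4 as its carbonyl oxygen. The other product is a geminal diol: C2 is now a saturated carbon that bears the ethyl group through C1, and its two hydroxyl groups include O6 with the former H4.

B3LYP-D3(BJ)/def2-SVP for energies, geometries and harmonic frequencies alike, ideal gases at 298.15 K and 1 atm each; in this class two molecules meet at the saddle point, and barriers count from the separated molecules. A Gibbs free energy of activation adds to the electronic barrier the changes in zero-point energy, thermal enthalpy and, times minus the temperature, entropy. A correction of +11.0 kcal/mol leads from this step's barrier of 57.2 kcal/mol in electronic energy to 68.2 kcal/mol in free energy. By itself the entropy term is +13.1 kcal/mol: two molecules that moved freely are one unit at the saddle point, and that motion is now vibration. 109 steps of the class are counted: their median correction is +10.8 kcal/mol, and four of five run from +9.4 kcal/mol to +12.7 kcal/mol; this step's correction lies inside that range. To estimate a further step of this class, add 10.8 kcal/mol to its electronic barrier and expect to be within 1.9 kcal/mol, as for at least four in five counted steps. Here: 57.2 kcal/mol plus 10.8 kcal/mol makes 68.0 kcal/mol, against 68.2 kcal/mol computed: 0.2 kcal/mol apart, inside the margin. On the same geometries the more reliable ωB97M-V/def2-TZVP gives this step an electronic barrier of 70.3 kcal/mol.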